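Student: When people quote "the barrier" for a hydrogen shift like this one, which number do they mean?

Tutor: Let us begin with the drawing: `FC(F)(F)[C:4]#[N+:1][CH-:5][C:9]1=[C:6]([CH3:8])CCC1>>FC(F)(F)/[CH:4]=[N:1]/[CH:5]=[C:9]1/CCC[C:6]1=[CH2:8]`. On the left, C4 carries the trifluoromethyl group and is triply bonded to N1, which has a formal positive charge. N1 is joined to C5, a carbon with one hydrogen and a formal negative charge. C5 is attached to C9, and C9 is double-bonded to C6. C6 bears a methyl group, whose carbon is C8, and H8 is one of its three hydrogens. The ring in the drawing has five carbon atoms. On the right, the former H8 stands on C4, and C8 is a methylene end. So H8-C4 forms and H8-C8 breaks. Among the carbons, C8-C6 rises to a double bond, C9-C5 rises to a double bond, and C6-C9 drops to a single bond; at the nitrogen, C4-N1 drops from a triple to a double bond.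

As drawn, from left to right, this step is a [1,6] shift of hydrogen from a methyl group, cis to the dipole on the far carbon of the vinyl group, to the nitrile carbon of a C-vinyl nitrile ylide, giving a 2-azatriene.

One saddle point connects these two structures, and a barrier is the difference between that saddle point and a chosen zero. Your question therefore splits in two. From which point is the climb counted? And how far does the figure move when the same geometries are taken to other levels of theory?

We need a convention before any energy. What follows is electronic energy at ωB97M-V/def2-TZVP on geometries from B3LYP-D3(BJ)/def2-SVP in the gas phase, with each barrier counted from the reactant at its lowest located minimum, wherever nothing else is named. On that convention, the step has a barrier of 19.9 kcal/mol in electronic energy above the reactant at its lowest located minimum at ωB97M-V/def2-TZVP//B3LYP-D3(BJ)/def2-SVP in the gas phase.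

Now for the starting point of the count. Take the other zero on offer, and the same saddle point carries a barrier of 17.1 kcal/mol in electronic energy above the minimum at the reactant end of the path at ωB97M-V/def2-TZVP//B3LYP-D3(BJ)/def2-SVP in the gas phase.

Next, leave the geometries alone and change the method used for the energy. With the saddle point and the minima on both sides kept as optimised at B3LYP-D3(BJ)/def2-SVP, the barrier in electronic energy above the reactant at its lowest located minimum in the gas phase comes to 15.5 kcal/mol at B3LYP-D3(BJ)/def2-SVP, 18.7 kcal/mol at M06-2X/6-31G(d), 18.3 kcal/mol at ωB97X-D/6-311+G(d,p), 19.0 kcal/mol at ωB97X-D/def2-TZVP and 19.9 kcal/mol at ωB97M-V/def2-TZVP.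

Each of these can also be read as a shift against the level that produced the geometries. In electronic energy in the gas phase, the change from B3LYP-D3(BJ)/def2-SVP to M06-2X/6-31G(d)//B3LYP-D3(BJ)/def2-SVP raises the barrier, counted from the reactant at its lowest located minimum, by 3.2 kcal/mol. Likewise, in electronic energy in the gas phase, the change from B3LYP-D3(BJ)/def2-SVP to ωB97X-D/6-311+G(d,p)//B3LYP-D3(BJ)/def2-SVP raises the barrier, counted from the reactant at its lowest located minimum, by 2.8 kcal/mol. The third comparison is of the same kind: in electronic energy in the gas phase, the change from B3LYP-D3(BJ)/def2-SVP to ωB97X-D/def2-TZVP//B3LYP-D3(BJ)/def2-SVP raises the barrier, counted from the reactant at its lowest located minimum, by 3.5 kcal/mol.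

Where does the step lead, once the hydrogen stands on C4? The path shows a reaction energy of -16.0 kcal/mol in electronic energy between the minima at the two ends of the path at B3LYP-D3(BJ)/def2-SVP in the gas phase. The same path carries a reaction energy of -21.3 kcal/mol in electronic energy between the minima at the two ends of the path at ωB97M-V/def2-TZVP//B3LYP-D3(BJ)/def2-SVP in the gas phase.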